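What does this step take, `C[S@:8](=O)c1ccco1.C[C:9](=[O:1])[O:6][OH:3]>>C[S@:8](=O)(c1ccco1)=[O:3].C[C:9]([OH:1])=[O:6]`, and how high is its barrier?

Two bonds have to be made, S8-O3 and H3-O1, and two have to be broken, O3-H3 and O3-O6. As drawn, from left to right, this step is an oxidation of a sulfoxide to a sulfone by a peracid. The barrier is computed for the neutral sulfoxide and the neutral peracid in the gas phase, so it gives no rate, and this step alone does not show how a sulfoxide compares with its sulfide.

Take the two molecules in turn. The sulfoxide `C[S@:8](=O)c1ccco1` has S8 at its centre, drawn with a defined configuration. S8 bears a methyl group, one oxygen and a furan ring, a five-membered ring of four carbons and one oxygen, joined through the ring carbon bonded to that ring oxygen. The peracid `C[C:9](=[O:1])[O:6][OH:3]` has a methyl group on C9, and C9 is double-bonded to O1 and single-bonded to O6. O6 is linked to O3, and O3 carries H3 at the end of the chain. On the peracid's side, C9-O1 drops to a single bond and O6-C9 rises to a double bond. The products are the sulfone `C[S:8](=O)(=[O:3])c1ccco1`, in which S8 now bears O3 as a second oxygen beside the methyl group and the furan ring, and the acid `C[C:9](=[O:6])[OH:1]`, in which O1 now bears the former H3.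

B3LYP-D3(BJ)/def2-SVP for energies, geometries and harmonic frequencies alike, ideal gases at 298.15 K and 1 atm each; in this class two molecules meet at the saddle point, and barriers count from the separated molecules. A free energy of activation holds more than the electronic barrier: the changes in zero-point energy and thermal enthalpy, and the entropy change times minus the temperature. This step's barrier is 7.7 kcal/mol in electronic energy and 18.7 kcal/mol in free energy: a correction of +11.0 kcal/mol. Two molecules become one unit at the saddle point, so free motion turns into vibration: the entropy term alone comes to +11.0 kcal/mol. +11.0 kcal/mol is the median correction over 53 of the class's steps, and +10.4 kcal/mol to +11.7 kcal/mol holds four in five of them; the step told here lies inside that range. With 11.0 kcal/mol added, the electronic barrier met the barrier in free energy within 0.7 kcal/mol in at least four of five counted steps; the same serves for a further step of the class. Here: 18.7 kcal/mol by the sum, 18.7 kcal/mol by the calculation: 0.0 kcal/mol apart, inside the margin.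

How often such an estimate holds was counted on some computed cases of the class; for further cases it may hold less often.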